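The bonds at issue in `C[C:8]1=[C:3](c2c(F)c(F)c(F)c(F)c2F)[O:5][C:2](=[O:9])[C:7]1=[O:6]>>C[C:8]([C:3](c1c(F)c(F)c(F)c(F)c1F)=[O:5])=[C:7]=[O:6].[C-:2]#[O+:9]` are O5-C2 and C2-C7. The step drawn here, read from left to right, is a loss of carbon monoxide from a furan-2,3-dione to an alpha-oxoketene. The reactant, `C[C:8]1=[C:3](c2c(F)c(F)c(F)c(F)c2F)[O:5][C:2](=[O:9])[C:7]1=[O:6]`, is built on a five-membered ring. Its ring atoms run from C8 through C3, O5, C2 and C7 back to C8. C8 and C3 share the carbon-carbon double bond of the ring; C8 carries a methyl group, and C3 carries a pentafluorophenyl group as well as the ring oxygen O5. C2 and C7 are neighbouring carbonyl carbons. C2 stands between O5 and C7 and has O9 as its oxygen outside the ring, while C7 stands between C2 and C8 and has O6 as its oxygen outside the ring. O5-C2 breaks and C2-C7 breaks, which opens the ring and detaches C2 with O9 as a separate molecule, `[C-:2]#[O+:9]`, carbon monoxide. C2-O9 rises to a triple bond. No bond forms between atoms that are unbonded in the reactant. O5-C3 rises to a double bond. C8-C3 drops to a single bond. C7-C8 rises to a double bond. The other product, `C[C:8](=[C:7]=[O:6])[C:3](=[O:5])c1c(F)c(F)c(F)c(F)c1F`, is an open chain. In it C3 is a ketone carbon bearing O5 and the pentafluorophenyl group, and C7 is the ketene carbon, double-bonded to both C8 and O6. The geometries come from B3LYP-D3(BJ)/def2-SVP and stay the same at both levels; the energies are electronic, in the gas phase; by reaction energy is meant the difference between the separate, relaxed molecules of the two sides. At B3LYP/def2-SVP this step's reaction energy is 19.6 kcal/mol; at B3LYP-D3(BJ)/def2-SVP it is 22.6 kcal/mol, a shift of +3.0 kcal/mol. Over 350 counted steps of this class, the median shift is +3.0 kcal/mol, with eight of ten between +2.6 kcal/mol and +3.2 kcal/mol; this step, one of those counted, lies inside that span. Given a further step of the class, add 3.0 kcal/mol to the value at B3LYP/def2-SVP, and the result estimates that step's reaction energy at B3LYP-D3(BJ)/def2-SVP; 0.4 kcal/mol is the margin, that span's farthest reach from its median; such a margin covers the move from one level to the other and says nothing of the error left at the second. On this step 19.6 kcal/mol plus 3.0 kcal/mol gives 22.6 kcal/mol, which is the value computed at B3LYP-D3(BJ)/def2-SVP to the tenth. For steps of this kind the more reliable ωB97M-V/def2-TZVP puts the reaction energy about 8 kcal/mol lower than B3LYP-D3(BJ)/def2-SVP does, which would make it about +15 kcal/mol for this step.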